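In the substrate `COc1ccc(C(=O)[C:2]([C@H](OC(C)=O)c2c(F)c(F)c(F)c(F)c2F)=[CH2:6])cc1` the methylene end C6 carries two hydrogens and no other group. The other alkene carbon, C2, bears the carbonyl group of an aryl ketone, whose ring holds a methoxy group, and a carbon with an acetoxy group and a pentafluorophenyl ring. The isopropyl radical `C[CH:1]C` has its unpaired electron on C1, which stands between two methyl groups. The product is `COc1ccc(C(=O)[C:2]([C@H](OC(C)=O)c2c(F)c(F)c(F)c(F)c2F)[CH2:6][CH:1](C)C)cc1`. C6-C1 forms as a new bond, C6-C2 becomes a single bond, and the unpaired electron sits on C2 in the product. The change drawn is an addition of a carbon radical at the methylene end of an alkene that bears a carbonyl group.

From the structures one would expect a nucleophilic radical to attack an electron-poor alkene at C6. The forecaster reasoned that the open methylene end should offer the radical little resistance. The forecaster thought that the carbonyl group should lower the acceptor orbital of the alkene, and that the acetoxy and pentafluorophenyl groups should lower it further. It expected a clearly exothermic step that forms a stabilised radical on C2. The transition state should therefore be early, with a long forming bond. The forecaster expected a low electronic barrier, and it reasoned that the tighter transition state would add to it in free energy.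

The structures and energies were produced by OrbMol v2, which is a neural network potential. Throughout, gas-phase free energy (low modes treated after Grimme, at 298 K and 1 atm) is meant, measured from the two partners' complex. The saddle point has C6-C1 at 2.32 Å in the transition structure. On this distance, the guess of 2.31 Å for C6-C1 is 0.01 Å shorter than the calculated value. The alkene bond shows C6-C2 at 1.32 Å at the reactant end and a C6-C2 distance of 1.35 Å at the saddle. In the optimised product the two bonds have C6-C1 measuring 1.54 Å at the end of the path and a C6-C2 distance of 1.49 Å at the product end. The height of the step comes out as a 6.4 kcal/mol barrier. The blind guess of 6.0 kcal/mol for the barrier lies 0.4 kcal/mol under the calculated value. The energy balance of the step is a reaction energy of -22.8 kcal/mol, from the first minimum to the last. A single conformer and arrangement of the partners was followed, and a lower one may exist. The potential was fitted to ωB97M-V with def2-TZVPD.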